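How can one saddle point have several different barriers?

Let us start from the bonds in `CC(C)C/[C:8](=[CH:5]/[N-:3][N+:10]#[C:9]C)[CH3:2]>>CC(C)C[C:8](/[CH:5]=[N:3]\[N:10]=[CH:9]\C)=[CH2:2]`: H2-C2 has to break and H2-C9 has to form. C2 is the methyl carbon on C8, C9 is the carbon of N10-C9 that carries the other methyl group, and H2 travels between the two ends of the chain C2, C8, C5, N3, N10, C9. The rest of that chain reorganises as drawn. C2-C8 rises to a double bond, C5-N3 rises to a double bond and C8-C5 drops to a single bond. N10-C9 is drawn triple on the left and double on the right, and the formal charges on N3 and N10 are gone on the right.

As drawn, from left to right, this step is a [1,6] shift of hydrogen from a methyl group, cis to the dipole on the far carbon of the vinyl group, to the nitrile carbon of an N-vinyl nitrile imine, giving an azine. This shift is one of two rival steps of this nitrile imine, and this calculation does not show it to beat the other, ring closure to a 4H-pyrazole.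

The structures tell us what moves. They leave open how high the saddle point stands above the reactant. How far does that height move with the kind of energy? And how far with the level of theory on the same geometries?

We need a convention before any number: energies are given in electronic energy at ωB97M-V/def2-TZVP//B3LYP-D3(BJ)/def2-SVP in the gas phase and a barrier is counted from the reactant at its lowest located minimum, unless something else is named. With that convention, the step has a 26.6 kcal/mol barrier at ωB97M-V/def2-TZVP//B3LYP-D3(BJ)/def2-SVP in the gas phase, in electronic energy, above the reactant at its lowest located minimum.

Now keep the saddle point and go from one kind of energy to the next. Zero-point energy is the vibrational energy that every structure keeps even in its lowest vibrational state. Include it and the step has a 24.0 kcal/mol barrier at ωB97M-V/def2-TZVP//B3LYP-D3(BJ)/def2-SVP in the gas phase, in electronic energy with zero-point energy, above the reactant at its lowest located minimum. Next comes a 23.0 kcal/mol barrier at ωB97M-V/def2-TZVP//B3LYP-D3(BJ)/def2-SVP in the gas phase, in enthalpy, above the reactant at its lowest located minimum. The next stop is a 25.6 kcal/mol barrier at ωB97M-V/def2-TZVP//B3LYP-D3(BJ)/def2-SVP in the gas phase, in free energy (harmonic, 1 atm), above the reactant at its lowest located minimum. The treatment of the low modes brings in a 25.2 kcal/mol barrier at ωB97M-V/def2-TZVP//B3LYP-D3(BJ)/def2-SVP in the gas phase, in free energy (low modes after Grimme, 1 atm), above the reactant at its lowest located minimum. The standard state is the remaining choice, and here the step shows a 25.6 kcal/mol barrier at ωB97M-V/def2-TZVP//B3LYP-D3(BJ)/def2-SVP in the gas phase, in free energy (harmonic, 1 M), above the reactant at its lowest located minimum. Both choices at once give a 25.2 kcal/mol barrier at ωB97M-V/def2-TZVP//B3LYP-D3(BJ)/def2-SVP in the gas phase, in free energy (low modes after Grimme, 1 M), above the reactant at its lowest located minimum.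

The same walk can be taken at the level of the geometries, one kind at a time. At B3LYP-D3(BJ)/def2-SVP in the gas phase, electronic energy with zero-point energy in place of electronic energy lowers the barrier, counted from the reactant at its lowest located minimum, by 2.6 kcal/mol. Next, at B3LYP-D3(BJ)/def2-SVP in the gas phase, enthalpy in place of electronic energy lowers the barrier, counted from the reactant at its lowest located minimum, by 3.6 kcal/mol. Then, at B3LYP-D3(BJ)/def2-SVP in the gas phase, free energy (harmonic, 1 atm) in place of electronic energy moves the barrier, counted from the reactant at its lowest located minimum, by 1.0 kcal/mol: the two values count as about the same. Finally, at B3LYP-D3(BJ)/def2-SVP in the gas phase, free energy (low modes after Grimme, 1 atm) in place of electronic energy lowers the barrier, counted from the reactant at its lowest located minimum, by 1.4 kcal/mol.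

Now hold all the geometries fixed and change only the level. On the geometries optimised at B3LYP-D3(BJ)/def2-SVP, the saddle point's and those of the minima on both sides, the barrier in electronic energy above the reactant at its lowest located minimum in the gas phase comes to 24.9 kcal/mol at B3LYP-D3(BJ)/def2-SVP, 23.8 kcal/mol at B3LYP-D3(BJ)/6-31G(d), 25.6 kcal/mol at B3LYP-D3(BJ)/def2-TZVP, 28.4 kcal/mol at M06-2X/def2-TZVP and 26.6 kcal/mol at ωB97M-V/def2-TZVP. Set against the level of the geometries, each of the others has its own shift. With B3LYP-D3(BJ)/def2-SVP as the reference, B3LYP-D3(BJ)/6-31G(d)//B3LYP-D3(BJ)/def2-SVP gives a barrier, counted from the reactant at its lowest located minimum, that is 1.1 kcal/mol lower, in electronic energy in the gas phase. After that, with B3LYP-D3(BJ)/def2-SVP as the reference, B3LYP-D3(BJ)/def2-TZVP//B3LYP-D3(BJ)/def2-SVP moves the barrier, counted from the reactant at its lowest located minimum, by no more than 0.7 kcal/mol, in electronic energy in the gas phase: the two values count as about the same. Finally, with B3LYP-D3(BJ)/def2-SVP as the reference, M06-2X/def2-TZVP//B3LYP-D3(BJ)/def2-SVP gives a barrier, counted from the reactant at its lowest located minimum, that is 3.5 kcal/mol higher, in electronic energy in the gas phase.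

Last question: where does the step lead? The step ends with a -23.2 kcal/mol reaction energy at B3LYP-D3(BJ)/def2-SVP in the gas phase, in electronic energy, between the minima at the two ends of the path. The calculation also reports a -29.5 kcal/mol reaction energy at ωB97M-V/def2-TZVP//B3LYP-D3(BJ)/def2-SVP in the gas phase, in electronic energy, between the minima at the two ends of the path.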